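`C[N:9]1[C:6](=[O:5])[C:2](=O)[CH:1]=[C:3]1c1ccccc1F`

The two bonds that have to be broken are N9-C6 and C6-C2, in this reaction: `C[N:9]1[C:6](=[O:5])[C:2](=O)[CH:1]=[C:3]1c1ccccc1F>>C/[N:9]=[C:3](\c1ccccc1F)[CH:1]=[C:2]=O.[C-:6]#[O+:5]`. As drawn, from left to right, this step is a loss of carbon monoxide from a pyrrole-2,3-dione to an imidoylketene.

The starting molecule, `C[N:9]1[C:6](=[O:5])[C:2](=O)[CH:1]=[C:3]1c1ccccc1F`, is a five-membered ring made of N9, C6, C2, C1 and C3. N9 carries a methyl group and is bonded to C6 and C3. C6 carries the carbonyl oxygen O5. C2, its neighbour, carries a second carbonyl oxygen, which has no label, and its double bond to carbon stands in the drawing on both sides of the arrow. C1 carries the one hydrogen on the ring and has a double bond to C3. C3 carries the ortho-fluorophenyl group, with the fluorine on the carbon next to the point of attachment.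

C6 is the ring atom bonded to both N9 and C2. With N9-C6 and C6-C2 broken, C6 and O5 stand apart as `[C-:6]#[O+:5]`, a separate molecule. C6-O5 rises to a triple bond, drawn with a formal negative charge on C6 and a formal positive charge on O5.

The remaining four ring atoms make up the open chain of `C/[N:9]=[C:3](/[CH:1]=[C:2]=O)c1ccccc1F`, running N9, C3, C1, C2. N9-C3 rises to a double bond, C2-C1 rises to a double bond, and C1-C3 drops to a single bond. C2 now carries double bonds to C1 and to its oxygen, and N9 carries its methyl group and the double bond to C3, which keeps the ortho-fluorophenyl group.

Counted from the reactant at its lowest located minimum; in this class one molecule passes through the saddle point; all at B3LYP-D3(BJ)/def2-SVP in the gas phase, the geometries and harmonic frequencies too. The energy that vibrations keep at absolute zero, the zero-point energy, differs between starting point and saddle point: that difference is added. The barrier goes from 44.9 kcal/mol in electronic energy to 41.4 kcal/mol with zero-point energy: by -3.5 kcal/mol. 176 reactions of the class are counted: their median correction is -3.5 kcal/mol, and four of five run from -3.7 kcal/mol to -3.2 kcal/mol. Among these reactions a correction of -3.5 kcal/mol brought the electronic barrier to the one with zero-point energy, within a margin of 0.3 kcal/mol, in at least four cases in five. For this reaction the median correction gives 41.4 kcal/mol, the computed barrier 41.4 kcal/mol: a gap of 0.0 kcal/mol, inside the margin.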